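Bonds to make and break, straight from `CC(C)/[CH:2]=[CH:6]/[CH2:7][B:8]1OCCO1>>CC(C)[C@@H:2]([CH:6]=[CH2:7])[B:8]1OCCO1`: B8-C2 has to form, B8-C7 has to break. As drawn, from left to right, this step is a 1,3-borotropic shift of an allylboron compound. Reactant, going along the chain. C2 carries one hydrogen and an isopropyl group. C6 carries one hydrogen. The two are joined by the double bond C6-C2, drawn trans. C7 is a methylene carbon, bonded to C6 on one side and to B8 on the other. So the three carbons C2, C6 and C7 make up the allyl unit, and the boron hangs on its methylene end. B8 has three bonds: one to C7 and one to each of two oxygens. The ring around the boron has five members: the boron, two oxygens and a two-carbon bridge between the oxygens. None of the bonds in that ring is on the list of changes, and the isopropyl group has none either. The whole change is confined to the allyl unit and its boron. The two carbon-carbon bonds of the unit swap roles: C6-C2 drops to a single bond, and C7-C6 rises to a double bond. What is new in the product: a terminal vinyl group, with C7 as its methylene end, and a new bond B8-C2. C2 now bears four different groups, namely hydrogen, isopropyl, vinyl and the boron ring, which makes it a stereocentre, drawn as one configuration. The reactant has no stereocentre. Both barriers are electronic energies in the gas phase, counted from the reactant at its lowest located minimum, on geometries from B3LYP-D3(BJ)/def2-SVP. Between B3LYP/def2-SVP and B3LYP-D3(BJ)/def2-SVP this step's barrier moves by -2.7 kcal/mol: from 44.2 kcal/mol to 41.5 kcal/mol. The class's own record, 131 steps computed alike: a median move of -2.2 kcal/mol, eight of ten from -3.0 kcal/mol to -1.4 kcal/mol: this step lies inside that span. A next step of this class computed alike: its barrier at B3LYP/def2-SVP plus the class's median, give or take 0.8 kcal/mol, is what to expect at B3LYP-D3(BJ)/def2-SVP: it held in eight of ten or more of these steps. For this step the sum is 42.0 kcal/mol and the barrier at B3LYP-D3(BJ)/def2-SVP 41.5 kcal/mol: 0.5 kcal/mol apart, within the allowance; with nothing added the two barriers lie 2.7 kcal/mol apart; this step is one of the 131 steps counted.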